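`C/[C:5](=[N:3]/[C:8](C)(C)[CH2:4]C)[NH2:1]`

Notes to self on this step. One bond forms and two break: C4-H1 forms, N1-H1 breaks, C8-C4 breaks. Start from `C[CH2:4][C:8](C)(C)/[N:3]=[C:5](/C)[NH2:1]`. C8 carries two methyl groups and an ethyl group whose methylene carbon is C4, and N1 is the amino nitrogen on C5. H1 moves from N1 to C4, and the ethyl group leaves C8 as `CC`. The other product is `[H]/[N:1]=[C:5](\C)[N:3]=[C:8](C)C`. Three other bonds change as drawn: C5-N1 rises to a double bond, C5-N3 drops to a single bond, C8-N3 rises to a double bond.

At the saddle point the reacting atoms N1, C5, N3, C8, C4 and H1 form a ring of six atoms. The saddle point and the minima on both sides were optimised at B3LYP-D3(BJ)/def2-SVP in the gas phase. The other two levels are single points on those structures. How high is the barrier at the level of the geometry? What do the two single points give for it? And how far apart do the two ends of the path lie at each level?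

What follows is electronic energy at B3LYP-D3(BJ)/def2-SVP in the gas phase wherever nothing else is named, with each barrier counted from the minimum at the reactant end of the path. Going from the minimum to the saddle point costs a barrier in electronic energy above the minimum at the reactant end of the path at B3LYP-D3(BJ)/def2-SVP in the gas phase that comes to 54.8 kcal/mol. The first single point gives a barrier in electronic energy above the minimum at the reactant end of the path at B3LYP/def2-SVP//B3LYP-D3(BJ)/def2-SVP in the gas phase that comes to 54.9 kcal/mol. The second single point gives a barrier in electronic energy above the minimum at the reactant end of the path at ωB97M-V/def2-TZVP//B3LYP-D3(BJ)/def2-SVP in the gas phase that comes to 61.9 kcal/mol.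

Now the two ends of the path. The level of the geometry has a reaction energy in electronic energy between the minima at the two ends of the path at B3LYP-D3(BJ)/def2-SVP in the gas phase that comes to 11.2 kcal/mol. In the first single point the step comes with a reaction energy in electronic energy between the minima at the two ends of the path at B3LYP/def2-SVP//B3LYP-D3(BJ)/def2-SVP in the gas phase that comes to 7.9 kcal/mol. The second single point has a reaction energy in electronic energy between the minima at the two ends of the path at ωB97M-V/def2-TZVP//B3LYP-D3(BJ)/def2-SVP in the gas phase that comes to 12.8 kcal/mol.

Back to the saddle point, to note how far each single point lies from the barrier at the level of the geometry. Taking the levels in the same order, set against B3LYP-D3(BJ)/def2-SVP, B3LYP/def2-SVP//B3LYP-D3(BJ)/def2-SVP moves the barrier, counted from the minimum at the reactant end of the path, by 0.1 kcal/mol, which counts as about the same, both in electronic energy in the gas phase. Next, set against B3LYP-D3(BJ)/def2-SVP, ωB97M-V/def2-TZVP//B3LYP-D3(BJ)/def2-SVP raises the barrier, counted from the minimum at the reactant end of the path, by 7.1 kcal/mol, both in electronic energy in the gas phase.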